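`Br[c:3]1o[cH:9][cH:8][cH:6]1.FC[CH:7]=[O:5]`

Bromine sits on C3 of the furan `Br[c:3]1o[cH:9][cH:8][cH:6]1`, bonded to the ring oxygen, and C9 on the other side of that oxygen carries only hydrogen. The aldehyde `FC[CH:7]=[O:5]` has a fluoromethyl group on its carbonyl carbon C7, with O5 as the carbonyl oxygen. The step as drawn: `Br[c:3]1o[cH:9][cH:8][cH:6]1.FC[CH:7]=[O:5]>>FC[C@H:7]1[C@:3]2(Br)O[C@@H:9]([CH:8]=[CH:6]2)[O:5]1`.

The step drawn here, read from left to right, is a hetero-Diels-Alder reaction of a diene with a heterodienophile.

Two bonds form, C3-C7 and C9-O5. C6-C8 rises to a double bond, while C3-C6, C8-C9 and C7-O5 each drop to a single bond. The product is an oxygen-bridged bicycle with bromine on the bridgehead C3. At the transition state the reacting atoms form a ring of six atoms, endo.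

The forecaster expected a barrier above that of an all-carbon cycloaddition because the furan ring would have to give up its ring stabilisation while a weak carbon-oxygen bond would be built at an unactivated aldehyde. It reasoned that bromine on C3 would pull electron density from a diene that would have to donate into the carbonyl. The forecaster thought the fluoromethyl group would help only slightly. The forecaster argued that the lost ring stabilisation, the bridgehead bromine and the weak carbon-oxygen bond would roughly cancel the gain from trading pi bonds for single bonds. The adduct was expected to sit on the uphill side of the separated reactants.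

For everything below, energies are given in electronic energy at ωB97M-V/def2-TZVP//B3LYP-D3(BJ)/def2-SVP in the gas phase and a barrier is counted from the separated molecules, unless something else is named. The saddle point stands at a barrier of 21.5 kcal/mol at ωB97M-V/def2-TZVP//B3LYP-D3(BJ)/def2-SVP in the gas phase, in electronic energy, above the separated molecules. The blind forecast of 31.0 kcal/mol for the barrier in electronic energy above the separated molecules at ωB97M-V/def2-TZVP//B3LYP-D3(BJ)/def2-SVP in the gas phase lies 9.5 kcal/mol over the calculated value.

Zero-point energy is the next thing to switch on. That brings the step to a barrier of 23.6 kcal/mol at ωB97M-V/def2-TZVP//B3LYP-D3(BJ)/def2-SVP in the gas phase, in electronic energy with zero-point energy, above the separated molecules. Enthalpy comes next, with a barrier of 22.6 kcal/mol at ωB97M-V/def2-TZVP//B3LYP-D3(BJ)/def2-SVP in the gas phase, in enthalpy, above the separated molecules.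

The free energy of activation is the free-energy gap between the transition state and the starting molecules at a given temperature and standard state, the quantity that enters a rate constant. The harmonic treatment gives a barrier of 37.2 kcal/mol at ωB97M-V/def2-TZVP//B3LYP-D3(BJ)/def2-SVP in the gas phase, in free energy (harmonic, 1 atm), above the separated molecules. Grimme's handling of the low modes gives a barrier of 37.4 kcal/mol at ωB97M-V/def2-TZVP//B3LYP-D3(BJ)/def2-SVP in the gas phase, in free energy (low modes after Grimme, 1 atm), above the separated molecules. The standard state is the last switch. Harmonic modes then give a barrier of 35.3 kcal/mol at ωB97M-V/def2-TZVP//B3LYP-D3(BJ)/def2-SVP in the gas phase, in free energy (harmonic, 1 M), above the separated molecules. Low modes after Grimme then give a barrier of 35.5 kcal/mol at ωB97M-V/def2-TZVP//B3LYP-D3(BJ)/def2-SVP in the gas phase, in free energy (low modes after Grimme, 1 M), above the separated molecules.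

Where the step leads is the last question. The calculation closes the step with a 2.4 kcal/mol reaction energy at ωB97M-V/def2-TZVP//B3LYP-D3(BJ)/def2-SVP in the gas phase, in electronic energy, between the minima at the two ends of the path. The geometry method reports an 8.3 kcal/mol reaction energy at B3LYP-D3(BJ)/def2-SVP in the gas phase, in electronic energy, between the minima at the two ends of the path. That leaves a -2.1 kcal/mol reaction energy at ωB97M-V/def2-TZVP//B3LYP-D3(BJ)/def2-SVP in the gas phase, in electronic energy, between the separate, relaxed molecules of the two sides. The blind forecast of 1.0 kcal/mol for the reaction energy in electronic energy between the separate, relaxed molecules of the two sides at ωB97M-V/def2-TZVP//B3LYP-D3(BJ)/def2-SVP in the gas phase lies 3.1 kcal/mol over the calculated value.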